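Two bridgehead carbons carry the azo bridge in `C=CC[C@@H]1C[C@@H:7]2[CH:8]=[N:9][C@@:1]1(C)[N:4]=[N:2]2`. C1 bears a methyl group and is bonded to N9, to N4 and to the ring carbon that carries the allyl group. C7 bears a hydrogen and is bonded to N2, to C8 and to a ring methylene. C8 also bears a hydrogen and is joined to N9 by a double bond. C1 and C7 are thus linked in three ways: through N9 and C8, through the methylene and the allyl-bearing carbon, and through N4 and N2, which are joined to each other by a double bond.

The step is `C=CC[C@@H]1C[C@@H:7]2[CH:8]=[N:9][C@@:1]1(C)[N:4]=[N:2]2>>C=CC[C@@H]1C[CH:7]=[CH:8][N:9]=[C:1]1C.[N:2]#[N:4]`. Its products are `C=CC[C@@H]1C[CH:7]=[CH:8][N:9]=[C:1]1C` and `[N:2]#[N:4]`. C1-N4 and N2-C7 break, and N4 and N2 leave as dinitrogen. In the ring that stays behind, C1-N9 rises to a double bond, C7-C8 rises to a double bond and C8-N9 drops to a single bond.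

The forecaster reasoned that a triple bond in free dinitrogen and a conjugated ring would replace two single bonds in a bicycle. The step should then be strongly downhill, and the transition state should sit early. The forecaster expected both bonds to break in one smooth stage through a single transition state, with no plateau. The forecaster thought that the lone pair on N9 could feed electron density into C1 as C1-N4 lengthened. It judged that the methine C7 would offer less stabilization. The forecaster expected C1-N4 to lead and N2-C7 to follow. The forecaster reasoned that a bicycle of this sort should lose dinitrogen easily, at or slightly above room temperature. It inferred a barrier from that temperature.

Where, then, does the transition state lie, how high is it, and how do the two bridge bonds move relative to each other? The path can now be followed from the reactant end. In what follows, energies are given in electronic energy at B3LYP-D3(BJ)/def2-SVP in the gas phase, unless something else is named, and a barrier is counted from the minimum at the reactant end of the path, and the charges are IAO charges and the bond orders are of Wiberg's kind, in the IAO basis.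

The place to stop is on the climb, with the two bridge bonds as the thing to look at. 25% into the stretch of the path in which the bonds change, the electronic energy at B3LYP-D3(BJ)/def2-SVP in the gas phase stands at 7.1 kcal/mol above the minimum at the reactant end of the path; C1-N4 is 1.80 Å long (bond order 0.59), N2-C7 is 1.82 Å long (0.59). In the calculation, the transition state lies at 26% of the stretch of the path in which the bonds change.

How high is this saddle point? The calculation finds a barrier in electronic energy above the minimum at the reactant end of the path at B3LYP-D3(BJ)/def2-SVP in the gas phase that comes to 7.1 kcal/mol. Beside it stands a barrier in electronic energy above the minimum at the reactant end of the path at ωB97M-V/def2-TZVP//B3LYP-D3(BJ)/def2-SVP in the gas phase that comes to 10.6 kcal/mol. The blind forecast of 22.0 kcal/mol for the barrier in electronic energy above the minimum at the reactant end of the path at B3LYP-D3(BJ)/def2-SVP in the gas phase lies 14.9 kcal/mol over the calculated value. On the place of the saddle point along the path, the blind forecast that the transition state would be early holds: judged by how far the bond changes have come, the transition state is early.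

The two bridge bonds at the saddle point are the next thing to compare. N2-C7 and C1-N4 are about equally far along at the transition state. Over the stretch as a whole, C1-N4 reaches half of its change at 34% of the stretch of the path in which the bonds change, and N2-C7 reaches half of its change at 34% of that stretch. The blind forecast that C1-N4 would change before N2-C7 along the path does not hold: along the path N2-C7 and C1-N4 change together. As to the course of the bond changes, the forecast that the path would run in one stage holds: along the path the bonds change in one stage.

What remains is the stretch toward the product end, with the same two bonds to watch. 95% into the stretch of the path in which the bonds change, the electronic energy at B3LYP-D3(BJ)/def2-SVP in the gas phase stands at 21.1 kcal/mol below the minimum at the reactant end of the path; C1-N4 is 2.41 Å long (bond order 0.06), N2-C7 is 2.54 Å long (0.05).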